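Look at what sits on the reacting atoms in the reaction as drawn, `CC(C)(O)[C:3](O)([O:4][CH3:6])[O:5]C>>C[O:5][CH3:6].CC(C)(O)[C:3](O)=[O:4]`. What is called its class here: steps of two public data sets, computed anew, whose bonds form, break and change in order between the same elements and in the same pattern as this one's. Start at C3, the labelled carbon of the reactant. How many oxygens does it carry? Three: the oxygen of a hydroxyl group, which bears no label, and the two ether oxygens O4 and O5. Its fourth neighbour is a carbon with two methyl groups and a hydroxyl group of its own, and that carbon stands outside the bonds that change. What is attached to O4 and O5? Each carries a methyl group: the one on O4 has its carbon labelled C6, and the one on O5 has no label. The reactant is one neutral molecule, and on the other side of the arrow you find two neutral molecules.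

What has to change to get from one side to the other? Four bonds are involved, all among C3, O4, O5 and C6. C3-O5 breaks. O4-C6 breaks. C6-O5 forms. C3-O4 rises to a double bond. No bond to hydrogen is among these four, and the hydroxyl group on C3 stays as drawn. At the saddle point, the reacting atoms C3, O4, C6 and O5 form a ring of four atoms.

And what is new in the products? O5 now bears two methyl groups, and that molecule is dimethyl ether. C3 now bears a double bond to O4 beside its hydroxyl group, and that molecule is a carboxylic acid.

On geometries from B3LYP-D3(BJ)/def2-SVP throughout: electronic energies in the gas phase, with barriers from the minimum at the reactant end of the path. This step's barrier reads 77.1 kcal/mol at B3LYP/def2-SVP and 76.1 kcal/mol at B3LYP-D3(BJ)/def2-SVP, a move by -1.0 kcal/mol. Over 112 steps of the class, computed alike, that change has a median of -0.7 kcal/mol; its middle eight tenths run from -1.5 kcal/mol to -0.1 kcal/mol: this step lies inside that span. The barrier at B3LYP/def2-SVP with the class's median added came within 0.8 kcal/mol of the barrier at B3LYP-D3(BJ)/def2-SVP in eight of ten or more of these steps: allow for as much on a next step of the class. For this step the sum is 76.4 kcal/mol and the barrier at B3LYP-D3(BJ)/def2-SVP 76.1 kcal/mol: 0.3 kcal/mol apart, within the allowance; taken as it is, the barrier at B3LYP/def2-SVP misses that at B3LYP-D3(BJ)/def2-SVP by 1.0 kcal/mol; this step is itself among the 112 steps counted.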